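In `COC(=O)[C:1](C#N)=[N+:9]=[N-:2]` the diazo carbon C1 carries a methyl ester group and a cyano group, and it is bonded to N9, the central nitrogen with the formal positive charge, which is bonded in turn to the terminal nitrogen N2 with the formal negative charge. In `C[C:6]#[C:7]C=O` the alkyne carbon C6 bears a methyl group and the alkyne carbon C7 bears a formyl group. The reaction as drawn is `COC(=O)[C:1](C#N)=[N+:9]=[N-:2].C[C:6]#[C:7]C=O>>COC(=O)[C@:1]1(C#N)[N:9]=[N:2][C:7](C=O)=[C:6]1C`. As drawn, from left to right, this step is a 1,3-dipolar cycloaddition of a diazo compound to an alkyne. Two bonds form: C1-C6 joins the diazo carbon to the methyl-bearing alkyne carbon, and N2-C7 joins the terminal nitrogen to the formyl-bearing alkyne carbon. C1-N9 drops to a single bond, and C6-C7, a triple bond in the alkyne, is a double bond in the product `COC(=O)[C@:1]1(C#N)[N:9]=[N:2][C:7](C=O)=[C:6]1C`. The ring of this product has five atoms, C1, N9, N2, C7 and C6, and C1 is drawn as its stereocentre. Nothing was optimised in a solvent model: the gas-phase geometries are kept, and the energy in such a model is computed on them as they are; one level serves throughout, B3LYP-D3(BJ)/def2-SVP, and the energies are electronic; every barrier is taken from the separated molecules. The barrier of this step is 15.4 kcal/mol in the gas phase, 17.1 kcal/mol in a conductor-like polarizable continuum model of toluene: the change of medium shifts the barrier by +1.7 kcal/mol. Taking the 739 counted steps of the class together, the same change of medium shifts the barrier by +1.0 kcal/mol in the median, and by +0.1 kcal/mol to +1.7 kcal/mol in eight of ten; this step, itself counted, lies at the upper edge of that span. For a further step that belongs to this class, the class's rule gives that step's barrier in the conductor-like model of toluene as the one in the gas phase plus 1.0 kcal/mol; the margin that goes with the estimate is 0.9 kcal/mol, the farthest that the span runs from its median; that margin is on the change of medium alone; more than half of the median shift is margin here (0.9 kcal/mol of 1.0 kcal/mol): the direction carries to a further step, the size much less so. Worked through for this step, 15.4 kcal/mol plus 1.0 kcal/mol equals 16.4 kcal/mol; in the conductor-like model of toluene the calculation finds 17.1 kcal/mol; the gap, 0.7 kcal/mol, lies inside the margin; with nothing added the gap would be 1.7 kcal/mol.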